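Which groups sit at the reacting atoms in `C[Se@:8](=[O:9])[C@@:7]1(C2OCCO2)CCC[CH2:5]1>>C[Se:8][OH:9].C1C[C:7](C2OCCO2)=[CH:5]C1`?

As drawn, from left to right, this step is a selenoxide syn elimination.

In the reactant `C[Se@](=O)C1(C2OCCO2)CCCC1`, Se8 carries a methyl group, a double bond to O9 and a single bond to C7. C7 belongs to a ring of five carbons and also bears a second five-membered ring, made of two oxygens and three carbons and joined through the carbon between the two oxygens. C5, a ring neighbour of C7, is a methylene carbon, and H5 is one of its two hydrogens.

Which bonds change? H5 passes from C5 to O9: H5-C5 breaks and H5-O9 forms. C7-Se8 breaks in the same step, and C5-C7 rises to a double bond.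

What do the two products contain? In `C[Se:8][OH:9]`, selenium holds the methyl group and a single bond to O9, which carries the former H5. In `[CH:5]1=[C:7](C2OCCO2)CCC1`, the ring of five carbons has its double bond between C5 and C7, and C7 bears the oxygen-containing ring.

Each barrier stands above the reactant at its lowest located minimum; a solvent model enters by single points alone, on the geometries optimised in the gas phase; barriers are told in electronic energy, at B3LYP-D3(BJ)/def2-SVP.

For this step a barrier of 16.4 kcal/mol in the gas phase stands beside one of 17.5 kcal/mol in a conductor-like polarizable continuum model of toluene, a shift of +1.1 kcal/mol with the change of medium.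

With 134 steps of this class counted, eight of ten shifts lie from +0.4 kcal/mol to +1.5 kcal/mol, around a median of +1.1 kcal/mol; this step belongs to those counted and lies within that span.

For a further step that belongs to this class, its barrier in the gas phase plus 1.1 kcal/mol stands for the one in the conductor-like model of toluene; the margin on that is 0.7 kcal/mol (so far does the span reach from its median); the margin tells how well the one medium's barrier can stand in for the other's, nothing on the continuum model's accuracy; with 0.7 kcal/mol of margin on 1.1 kcal/mol, eight cases of ten share the sign of the shift, while its size runs from +0.4 kcal/mol to +1.5 kcal/mol.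

For the step at hand, 16.4 kcal/mol plus 1.1 kcal/mol gives 17.5 kcal/mol, the very value computed in the conductor-like model of toluene, to the tenth; with nothing added the gap would be 1.1 kcal/mol. With the geometries unchanged, a better level, ωB97M-V/def2-TZVP, gives this step a gas-phase barrier of 23.5 kcal/mol.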